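`COC(=O)C[N+:8]([B-:1](F)(F)[CH2:9][CH:7]=[CH2:6])=[CH2:2]>>COC(=O)C[N:8]([B:1](F)F)[CH2:2][CH2:6][CH:7]=[CH2:9]`

`F[B-:1](F)([CH2:9][CH:7]=[CH2:6])[N+:8](C1CCCC1)=[CH2:2]>>F[B:1](F)[N:8](C1CCCC1)[CH2:2][CH2:6][CH:7]=[CH2:9]`

The two reactions drawn here belong to one class: read from left to right, each is a transfer of the allyl group from boron to the imine carbon within the adduct of an allylborane with an imine, over a ring of six, giving an aminoborane.

Same in the (methoxycarbonyl)methyl member and the cyclopentyl member: the whole reacting core. Each reactant is a neutral molecule with formal charges on two neighbouring atoms, plus on N8 and minus on B1, joined by a single bond. B1 also carries two fluorines and an allyl chain, attached through C9, with C7 in the middle and C6 at the alkene end. N8 is double-bonded to the methylene carbon C2.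

Bond changes, the same for both: C6-C2 forms and C9-B1 breaks. C6-C7 drops to a single bond, C7-C9 rises to a double bond, and N8-C2 drops to a single bond.

The one changed group sits on N8. That atom keeps its three neighbours and stands next to C2 and B1, each of which gains or loses a bond. In the (methoxycarbonyl)methyl member, N8 bears a methylene carrying a methyl ester. In the cyclopentyl member, N8 bears a five-membered carbon ring through one ring carbon.

Products: neutral aminoboranes. N8 holds the difluoroboron unit, the unchanged group and a four-carbon chain running C2, C6, C7, C9, with a terminal alkene.

At 1.0 kcal/mol or less a gap counts as too close to call; the energies in both media rest on the geometries optimised in the gas phase; all barriers here are electronic energies from one level, B3LYP-D3(BJ)/def2-SVP; for either member a barrier is the height above the reactant at its lowest located minimum.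

The (methoxycarbonyl)methyl member comes to a barrier of 4.4 kcal/mol in the gas phase, the cyclopentyl member to one of 6.8 kcal/mol, a gap of 2.4 kcal/mol with the (methoxycarbonyl)methyl member as the lower.

In a conductor-like polarizable continuum model of toluene the calculation gives 5.1 kcal/mol for the (methoxycarbonyl)methyl member and 7.6 kcal/mol for the cyclopentyl member: the (methoxycarbonyl)methyl member has the lower barrier, by 2.5 kcal/mol.

The (methoxycarbonyl)methyl member's barrier moves by +0.7 kcal/mol from the gas phase to the conductor-like model of toluene, the cyclopentyl member's by +0.8 kcal/mol; taken as the cyclopentyl member's barrier less the (methoxycarbonyl)methyl member's, the gap is +2.4 kcal/mol in the gas phase and +2.5 kcal/mol in the conductor-like model of toluene, a move of 0.1 kcal/mol.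

Over 213 counted pairs, made of 158 reactions of this class, a single barrier moves by a median of 1.1 kcal/mol, the gap of a pair by a median of 0.3 kcal/mol, signs left aside; eight of ten gaps stay within 0.6 kcal/mol; where the gap is called in the gas phase, in 136 pairs, the order holds in the conductor-like model of toluene in 129, turns in none and is too close to call in 7; this pair is among those counted.

Where a further pair of the class comes in, what the gap is in the gas phase serves as the estimate in the conductor-like model of toluene, and eight of ten stay within 0.6 kcal/mol of that; a single barrier is another matter: its median move, 1.1 kcal/mol, is at least twice the gap's, 0.3 kcal/mol; the 0.6 kcal/mol comes from the spread of the gaps' moves and says nothing of the error of the continuum model.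

Here the gap moves by 0.1 kcal/mol, which is within the allowance of 0.6 kcal/mol; the pair's order holds: the (methoxycarbonyl)methyl member has the lower barrier in the gas phase and in the conductor-like model of toluene.

How often such an estimate holds was counted on some computed cases of the class; for further cases it may hold less often.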